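I start with the left side, `CCC[C:8]1=[C:3](F)[C:1](=[O:6])[C:7](=[O:9])[O:10]1`. It is a five-membered ring. Fluorine sits on C3 and the propyl chain on C8. C1 carries O6. C7 carries O9 and is bonded to both C1 and O10. The right side is `CCC[C:8]([C:3](F)=[C:1]=[O:6])=[O:10]` with `[C-:7]#[O+:9]`. So O10-C7 breaks and C7-C1 breaks. O10-C8 rises to a double bond, C1-C3 rises to a double bond, C7-O9 rises to a triple bond, and C3-C8 drops to a single bond.

The step drawn here, read from left to right, is a loss of carbon monoxide from a furan-2,3-dione to an alpha-oxoketene.

What would a forecaster make of this from the structures alone? The forecaster expected the gain from carbon monoxide to nearly cancel the cost of opening the ring. The forecaster thought that fluorine on C3 would leave the ketene somewhat less stabilised. It expected the conjugation of the ketene with the C8 carbonyl to compensate in part. It concluded that the reaction energy should be slightly endothermic. The forecaster assumed that the substituents would give little help in breaking two bonds to one carbon. It judged that the barrier should be of intermediate height.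

Now I commit to a convention. The setting, unless another is named: electronic energy, ωB97M-V/def2-TZVP//B3LYP-D3(BJ)/def2-SVP, the gas phase, with a barrier measured from the reactant at its lowest located minimum.

I place the saddle point first, at a 31.4 kcal/mol barrier at ωB97M-V/def2-TZVP//B3LYP-D3(BJ)/def2-SVP in the gas phase, in electronic energy, above the reactant at its lowest located minimum. The blind forecast of 32.0 kcal/mol for the barrier in electronic energy above the reactant at its lowest located minimum at ωB97M-V/def2-TZVP//B3LYP-D3(BJ)/def2-SVP in the gas phase lies 0.6 kcal/mol over the calculated value and counts as a hit.

I walk through the kinds of energy one at a time. With zero-point energy I reach a 28.4 kcal/mol barrier at ωB97M-V/def2-TZVP//B3LYP-D3(BJ)/def2-SVP in the gas phase, in electronic energy with zero-point energy, above the reactant at its lowest located minimum. Enthalpy is the next stop, and the calculation has a 29.2 kcal/mol barrier at ωB97M-V/def2-TZVP//B3LYP-D3(BJ)/def2-SVP in the gas phase, in enthalpy, above the reactant at its lowest located minimum. For harmonic free energy I write down a 27.3 kcal/mol barrier at ωB97M-V/def2-TZVP//B3LYP-D3(BJ)/def2-SVP in the gas phase, in free energy (harmonic, 1 atm), above the reactant at its lowest located minimum. The treatment of low modes after Grimme places each vibration's entropy between that of a harmonic oscillator and that of a free rotor, closer to the rotor the softer the vibration, while zero-point energy and enthalpy stay harmonic. That treatment gives a 27.5 kcal/mol barrier at ωB97M-V/def2-TZVP//B3LYP-D3(BJ)/def2-SVP in the gas phase, in free energy (low modes after Grimme, 1 atm), above the reactant at its lowest located minimum. Then I switch the standard state and have a 27.5 kcal/mol barrier at ωB97M-V/def2-TZVP//B3LYP-D3(BJ)/def2-SVP in the gas phase, in free energy (low modes after Grimme, 1 M), above the reactant at its lowest located minimum. On the harmonic side, the same switch gives a 27.3 kcal/mol barrier at ωB97M-V/def2-TZVP//B3LYP-D3(BJ)/def2-SVP in the gas phase, in free energy (harmonic, 1 M), above the reactant at its lowest located minimum.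

Now the zero. I return to electronic energy and count from the minimum where the path itself starts. That count gives a 31.1 kcal/mol barrier at ωB97M-V/def2-TZVP//B3LYP-D3(BJ)/def2-SVP in the gas phase, in electronic energy, above the minimum at the reactant end of the path.

Where does the step lead? The path ends at a reaction energy of 20.1 kcal/mol at ωB97M-V/def2-TZVP//B3LYP-D3(BJ)/def2-SVP in the gas phase, in electronic energy, between the minima at the two ends of the path. I also note a reaction energy of 25.7 kcal/mol at B3LYP-D3(BJ)/def2-SVP in the gas phase, in electronic energy, between the minima at the two ends of the path. I write down a reaction energy of 21.7 kcal/mol at ωB97M-V/def2-TZVP//B3LYP-D3(BJ)/def2-SVP in the gas phase, in electronic energy, between the separate, relaxed molecules of the two sides. The blind forecast of 7.0 kcal/mol for the reaction energy in electronic energy between the separate, relaxed molecules of the two sides at ωB97M-V/def2-TZVP//B3LYP-D3(BJ)/def2-SVP in the gas phase lies 14.7 kcal/mol under the calculated value.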